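Two molecules meet here. The diene `C1CC1/[CH:8]=[CH:3]/[CH:2]=[CH2:1]` is a chain of four carbons, C8, C3, C2 and C1, with double bonds between C8 and C3 and between C2 and C1. C8 carries a cyclopropyl ring and one hydrogen; C1, at the other end, is a methylene group. The aldehyde `FC(F)[CH:4]=[O:5]` has a double bond from C4 to O5, and C4 carries a difluoromethyl group and one hydrogen. The two ends of the diene differ from each other, and the two ends of the carbon-oxygen double bond differ as well.

Which atom of the diene meets which atom of the aldehyde? Two pairings are open, and the names ortho and meta tell them apart. On the ortho paths, drawn for the exo case as `C1CC1/[CH:8]=[CH:3]/[CH:2]=[CH2:1].FC(F)[CH:4]=[O:5]>>FC(F)[C@H:4]1[C@H:8](C2CC2)[CH:3]=[CH:2][CH2:1][O:5]1`, C8-C4 forms and C1-O5 forms. The carbons that bear the cyclopropyl ring and the difluoromethyl group end up bonded to each other. On the meta paths, drawn for the exo case as `C1CC1/[CH:8]=[CH:3]/[CH:2]=[CH2:1].FC(F)[CH:4]=[O:5]>>FC(F)[C@@H:4]1[CH2:1][CH:2]=[CH:3][C@@H:8](C2CC2)[O:5]1`, C1-C4 forms and C8-O5 forms. Those same two carbons end up on either side of the ring oxygen.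

Each pairing comes in an exo and an endo form, and the reference group for those names is the difluoromethyl group. That makes four paths from the same two molecules. On each of them the reacting atoms form a ring of six atoms at the transition state. On each of them C4-O5 drops to a single bond, C2-C3 rises to a double bond, and C3-C8 and C1-C2 drop to single bonds.

How far has each new bond come at each transition state? Here bond orders are Wiberg bond orders in the IAO basis and charges are IAO charges, at B3LYP-D3(BJ)/def2-SVP. The exo ortho path comes up now, with C8-C4 and C1-O5 as its new bonds. C8-C4 has covered 43% of the way to its product bond order at the transition state of the exo ortho path, and C1-O5 has covered 38% of the way to its product bond order. In the calculation, the transition state of the exo ortho path is central.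

The exo meta path has C1-C4 and C8-O5 as its new bonds. C1-C4 has covered 49% of the way to its product bond order at the transition state of the exo meta path, and C8-O5 has covered 27% of the way to its product bond order. Set side by side, at the transition state of the exo meta path, C1-C4 is further along than C8-O5. As for its place on the path, the transition state of the exo meta path is early.

The endo meta path makes the same two bonds. C1-C4 has covered 52% of the way to its product bond order at the transition state of the endo meta path, and C8-O5 has covered 25% of the way to its product bond order. Set side by side, at the transition state of the endo meta path, C8-O5 is less advanced than C1-C4. As for its place on the path, the transition state of the endo meta path is early.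

The endo ortho path returns to the pairing of C8 with C4. C8-C4 has covered 46% of the way to its product bond order at the transition state of the endo ortho path, and C1-O5 has covered 37% of the way to its product bond order. As for its place on the path, the transition state of the endo ortho path is central.

How high does each barrier stand? Unless something else is named, an energy here is an electronic energy at ωB97M-V/def2-TZVP on geometries from B3LYP-D3(BJ)/def2-SVP in the gas phase and a barrier is counted from the separated molecules. The calculation arrives at this ordering: in rising order of the barrier in electronic energy above the separated molecules at ωB97M-V/def2-TZVP//B3LYP-D3(BJ)/def2-SVP in the gas phase: the endo meta path, 14.9 kcal/mol, and the exo meta path, 15.2 kcal/mol, about the same; the endo ortho path, 20.8 kcal/mol; the exo ortho path, 22.7 kcal/mol. Within the meta pairing, the barrier in electronic energy above the separated molecules at ωB97M-V/def2-TZVP//B3LYP-D3(BJ)/def2-SVP in the gas phase of the endo meta path and that of the exo meta path lie 0.3 kcal/mol apart, which counts as about the same, and the endo meta path and the exo meta path lie too close to name a winner. For the ortho pairing, the barrier in electronic energy above the separated molecules at ωB97M-V/def2-TZVP//B3LYP-D3(BJ)/def2-SVP in the gas phase of the endo ortho path lies 5.9 kcal/mol above that of the endo meta path, and the barrier in electronic energy above the separated molecules at ωB97M-V/def2-TZVP//B3LYP-D3(BJ)/def2-SVP in the gas phase of the exo ortho path lies 7.8 kcal/mol above that of the endo meta path.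

Each path ends at its own six-membered ring. In rising order of the reaction energy in electronic energy between the separate, relaxed molecules of the two sides at ωB97M-V/def2-TZVP//B3LYP-D3(BJ)/def2-SVP in the gas phase: the endo meta path, -34.3 kcal/mol, and the exo meta path, -33.6 kcal/mol, about the same; the exo ortho path, -31.4 kcal/mol; the endo ortho path, -28.9 kcal/mol. Does the reaction energy go along with the barrier here?

Among the four paths, in four of the five pairs that differ in both, the lower barrier in electronic energy above the separated molecules at ωB97M-V/def2-TZVP//B3LYP-D3(BJ)/def2-SVP in the gas phase goes with the lower reaction energy between the separate, relaxed molecules of the two sides, in the other one with the higher.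

Now the charges on C4. The computed structures have C4 with a charge of 0.10 e at the transition state of the exo ortho path and C4 with a charge of 0.13 e at the transition state of the exo meta path. The remaining two have C4 with a charge of 0.14 e at the transition state of the endo meta path and C4 with a charge of 0.11 e at the transition state of the endo ortho path. Does the charge on C4 at the transition state go along with the barrier?

Among the four paths, in every pair that differs in both, the lower barrier in electronic energy above the separated molecules at ωB97M-V/def2-TZVP//B3LYP-D3(BJ)/def2-SVP in the gas phase goes with the more positive charge on C4 at the transition state; in two further pairs the barrier differs though that charge does not.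

Now the charges on O5. The computed structures have O5 with a charge of -0.42 e at the transition state of the exo ortho path and O5 with a charge of -0.48 e at the transition state of the exo meta path. The remaining two have O5 with a charge of -0.50 e at the transition state of the endo meta path and O5 with a charge of -0.44 e at the transition state of the endo ortho path. Does the charge on O5 at the transition state go along with the barrier?

Among the four paths, in every pair that differs in both, the lower barrier in electronic energy above the separated molecules at ωB97M-V/def2-TZVP//B3LYP-D3(BJ)/def2-SVP in the gas phase goes with the more negative charge on O5 at the transition state; in one further pair the barrier differs though that charge does not.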